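In the nitrone `C/[N+:3]([O-:2])=[CH:9]/c1cccc(C#N)c1`, C9 carries one hydrogen and an aryl ring with a cyano group, and it is double-bonded to N3. N3 bears a methyl group and the formally negative O2. In the alkyne `FC(F)(F)[C:8]#[CH:5]`, the triple bond joins C8, which bears the trifluoromethyl group, to the terminal carbon C5, which bears a hydrogen. Each reaction joins C9 and O2 to the two alkyne carbons, and the product contains a ring of five atoms: N3, O2, C9, C8 and C5. C9-N3 drops to a single bond on either route, and the triple bond becomes a double bond. The pairing is what differs. On the substituted carbon at oxygen path, C9-C5 forms and O2-C8 forms: `C/[N+:3]([O-:2])=[CH:9]/c1cccc(C#N)c1.FC(F)(F)[C:8]#[CH:5]>>C[N:3]1[O:2][C:8](C(F)(F)F)=[CH:5][C@@H:9]1c1cccc(C#N)c1`. On the substituted carbon at carbon path, C9-C8 forms and O2-C5 forms: `C/[N+:3]([O-:2])=[CH:9]/c1cccc(C#N)c1.FC(F)(F)[C:8]#[CH:5]>>C[N:3]1[O:2][CH:5]=[C:8](C(F)(F)F)[C@@H:9]1c1cccc(C#N)c1`.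

Which of the two pairings should come with the lower barrier? The forecaster reasoned that the cyano group would lower the electron density of the nitrone somewhat. It reasoned that the trifluoromethyl group would lower the alkyne orbitals much more, and that the main interaction should therefore join the filled nitrone orbital to the empty alkyne orbital. The forecaster thought that the filled orbital would be concentrated on O2 and the empty one on C5. Matching these coefficients would pair O2 with C5 and C9 with C8. The forecaster argued that the rival pairing would put oxygen on C8 against the electronic preference. The forecaster judged that the size of the groups on C9 and C8 would pull weakly toward that rival path, and that for an alkyne the electronic effect should outweigh this pull. The forecaster expected that the substituted carbon at carbon path would have the lower barrier, and it guessed a definite gap between the two.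

Energies are given in electronic energy at ωB97M-V/def2-TZVP//B3LYP-D3(BJ)/def2-SVP in the gas phase and a barrier is counted from the separated molecules, unless something else is named. On the ordering of the two paths, the blind forecast that the substituted carbon at carbon path would have the lower barrier holds: the barrier in electronic energy above the separated molecules at ωB97M-V/def2-TZVP//B3LYP-D3(BJ)/def2-SVP in the gas phase on the substituted carbon at oxygen path, 11.0 kcal/mol, is higher than that on the substituted carbon at carbon path, 9.5 kcal/mol. The blind forecast of 1.5 kcal/mol for the gap by which the substituted carbon at carbon path would lie below the other, both barriers taken in electronic energy above the separated molecules at ωB97M-V/def2-TZVP//B3LYP-D3(BJ)/def2-SVP in the gas phase, came out exactly right, which counts as a hit.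

The transition states come next, and by bond order is meant the Wiberg bond order in the IAO basis, at B3LYP-D3(BJ)/def2-SVP. On the route to `C[N:3]1[O:2][C:8](C(F)(F)F)=[CH:5][C@@H:9]1c1cccc(C#N)c1`, the reacting atoms form a ring of five atoms, with C9-C5 at 2.21 Å and O2-C8 at 2.03 Å at the transition state of the substituted carbon at oxygen path. In terms of bond order, C9-C5 has covered 33% of the way to its product bond order, and O2-C8 has covered 31% of the way to its product bond order.

The route to `C[N:3]1[O:2][CH:5]=[C:8](C(F)(F)F)[C@@H:9]1c1cccc(C#N)c1` also has a ring of five reacting atoms, here with C9-C8 at 2.28 Å and O2-C5 at 1.99 Å at the transition state of the substituted carbon at carbon path. Along this route, C9-C8 has covered 28% of the way to its product bond order, and O2-C5 has covered 33% of the way to its product bond order. At the transition state of the substituted carbon at carbon path, O2-C5 and C9-C8 are about equally far along. The transition state is early in both paths.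

Setting the two saddle points side by side, the substituted carbon at carbon path is favoured over the substituted carbon at oxygen path, of the paths computed. In numbers, the barrier in electronic energy above the separated molecules at ωB97M-V/def2-TZVP//B3LYP-D3(BJ)/def2-SVP in the gas phase of the substituted carbon at oxygen path lies 1.5 kcal/mol above that of the substituted carbon at carbon path. The same two saddle points can also be read with the energies of the geometry optimisation: the barrier in electronic energy above the separated molecules at B3LYP-D3(BJ)/def2-SVP in the gas phase on the substituted carbon at carbon path, 5.1 kcal/mol, is lower than that on the substituted carbon at oxygen path, 7.1 kcal/mol. The two ring products differ in where the trifluoromethyl group sits, on the carbon bonded to O2 or on the carbon bonded to C9, and the reaction energy in electronic energy between the separate, relaxed molecules of the two sides at ωB97M-V/def2-TZVP//B3LYP-D3(BJ)/def2-SVP in the gas phase on the substituted carbon at carbon path, -54.3 kcal/mol, is lower than that on the substituted carbon at oxygen path, -50.7 kcal/mol.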